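I read a drawing like this by what sits on the reacting atoms: `CN(C)C(=O)c1cc[c:9]([O:8][C:6](C)=[S:4])cc1>>CN(C)C(=O)c1cc[c:9]([S:4][C:6](C)=[O:8])cc1`. As drawn, from left to right, this step is a 1,3 shift of an aryl group from oxygen to sulfur in O-aryl thiono compounds.

In the reactant, C6 carries a methyl group and two heteroatoms: O8 by a single bond and S4 by a double bond. S4 is bonded to C6 alone. O8 is the link to the six-membered benzene ring, and its other neighbour is C9, a ring carbon with no hydrogen on it. The two ring positions next to C9 each bear a hydrogen, so the reacting ring carbon has no substituent flanking it. Para to C9 stands a dimethylamide group, joined to the ring through its carbonyl carbon. No atom in the molecule carries a formal charge, and the same is true of the product.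

Four bonds need watching. At the ring carbon, C9-S4 forms and C9-O8 breaks. On C6, the drawing asks for a swap between the two heteroatoms: C6-S4 drops to a single bond, and O8-C6 rises to a double bond. What is new in the product is a sulfur bridge: S4 now joins C9 to C6, and O8 is a carbonyl oxygen bonded to C6 alone. The ring carbon C9 now bears sulfur, and C6 bears the methyl group, the carbonyl oxygen and the sulfur.

Barriers from the reactant at its lowest located minimum, in electronic energy, in the gas phase, on geometries optimised at B3LYP-D3(BJ)/def2-SVP. This step's barrier is 40.8 kcal/mol at B3LYP-D3(BJ)/def2-SVP and 42.7 kcal/mol at ωB97M-V/def2-TZVP: it moves by +1.9 kcal/mol. The median move among 253 steps of its class computed alike is +1.6 kcal/mol; between +1.0 kcal/mol and +2.2 kcal/mol fall eight of ten moves: this step lies inside that span. For a next step computed alike, put the ωB97M-V/def2-TZVP barrier at the B3LYP-D3(BJ)/def2-SVP barrier plus the class's median, allowance 0.6 kcal/mol: for eight of ten or more of the counted steps the allowance was enough. If nothing is added, this step's barrier at B3LYP-D3(BJ)/def2-SVP is 1.9 kcal/mol off the one at ωB97M-V/def2-TZVP; the sum with the median is 42.4 kcal/mol, 0.3 kcal/mol the distance left: within the allowance. The 253 steps counted include this step.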